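The diene `[CH2:9]=[CH:5][C:7](=[CH2:2])F` carries a fluorine on C7, the inner carbon next to the methylene end C2; its other end, C9, is a plain methylene joined to C5. The partner `[CH2:4]=[C:1](Br)C=O` has both a bromine and an aldehyde group on C1, while C4 is an unsubstituted methylene. In the product `O=C[C@:1]1(Br)[CH2:4][CH2:9][CH:5]=[C:7](F)[CH2:2]1` a six-membered ring has closed. C9-C4 forms and C2-C1 forms. C5-C7 rises to a double bond, which keeps the fluorine on an alkene carbon. C9-C5 drops to a single bond, C7-C2 drops to a single bond and C4-C1 drops to a single bond. C1 ends up with four non-hydrogen neighbours: bromine, the aldehyde carbon, C2 and C4. At the saddle point the reacting atoms form a ring of six, in the exo arrangement, with the aldehyde carbonyl s-cis to the reacting double bond C4-C1.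

How high is the climb? The forecaster reasoned that the aldehyde group pulls electron density out of the alkene and that the bromine polarizes it further. The diene was thought to be a mild donor at best. From that pairing it expected an easy cycloaddition. For the reaction energy the forecaster argued that two pi bonds are traded for two sigma bonds, so that the step should release a good deal of energy. It thought that the quaternary carbon would take a small amount back.

Before any figure, the convention: energies are given in electronic energy at ωB97M-V/def2-TZVP//B3LYP-D3(BJ)/def2-SVP in the gas phase, unless something else is named, and a barrier is counted from the separated molecules. For this saddle point the calculation finds a barrier of 18.3 kcal/mol in electronic energy above the separated molecules at ωB97M-V/def2-TZVP//B3LYP-D3(BJ)/def2-SVP in the gas phase. On the height of the climb, the blind forecast of 14.5 kcal/mol for the barrier in electronic energy above the separated molecules at ωB97M-V/def2-TZVP//B3LYP-D3(BJ)/def2-SVP in the gas phase lies 3.8 kcal/mol under the calculated value. The product side comes out with a reaction energy in electronic energy between the separate, relaxed molecules of the two sides at ωB97M-V/def2-TZVP//B3LYP-D3(BJ)/def2-SVP in the gas phase that comes to -48.7 kcal/mol. The blind forecast of -40.0 kcal/mol for the reaction energy in electronic energy between the separate, relaxed molecules of the two sides at ωB97M-V/def2-TZVP//B3LYP-D3(BJ)/def2-SVP in the gas phase lies 8.7 kcal/mol over the calculated value.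

From where else can the count start? Taking the same saddle point from a second starting point yields a barrier of 19.6 kcal/mol in electronic energy above the complex of the two partners at ωB97M-V/def2-TZVP//B3LYP-D3(BJ)/def2-SVP in the gas phase. At the level of the geometry itself, counted from the complex of the two partners the barrier in electronic energy at B3LYP-D3(BJ)/def2-SVP in the gas phase is 3.0 kcal/mol higher than counted from the separated molecules. The depth of the complex is no sharp number here: in a double-zeta basis close partners borrow each other's basis functions, and that lowers both the complex and the transition state by a few kcal/mol against the separated molecules.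

Last comes the choice of method on fixed geometries: keeping the structures of the saddle point and of the minima on both sides as B3LYP-D3(BJ)/def2-SVP gave them, the barrier in electronic energy above the separated molecules in the gas phase is 10.6 kcal/mol at B3LYP-D3(BJ)/def2-SVP, 19.4 kcal/mol at B3LYP/6-31G(d), 14.0 kcal/mol at M06-2X/6-31G(d), 8.6 kcal/mol at PBE0-D3(BJ)/def2-SVP and 18.3 kcal/mol at ωB97M-V/def2-TZVP. Against the geometry's own level, going from B3LYP-D3(BJ)/def2-SVP to B3LYP/6-31G(d)//B3LYP-D3(BJ)/def2-SVP, in electronic energy in the gas phase, raises the barrier, counted from the separated molecules, by 8.8 kcal/mol. Next, going from B3LYP-D3(BJ)/def2-SVP to M06-2X/6-31G(d)//B3LYP-D3(BJ)/def2-SVP, in electronic energy in the gas phase, raises the barrier, counted from the separated molecules, by 3.4 kcal/mol. Finally, going from B3LYP-D3(BJ)/def2-SVP to PBE0-D3(BJ)/def2-SVP//B3LYP-D3(BJ)/def2-SVP, in electronic energy in the gas phase, lowers the barrier, counted from the separated molecules, by 2.0 kcal/mol.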